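Start with the drawing, and with what sits on the reacting atoms: `COC(=O)[C:2](=[CH2:4])/[CH:8]=[CH:1]/COC/[CH:5]=[CH:9]/F>>COC(=O)[C:2]1=[CH:8][C@@H:1]2COC[C@@H:5]2[C@@H:9](F)[CH2:4]1`. As drawn, from left to right, this step is an intramolecular Diels-Alder reaction. The reactant `[CH2:4]=[C:2](/[CH:8]=[CH:1]/COC/[CH:5]=[CH:9]/F)C(=O)OC` is one open chain. The ester group sits on C2, an inner carbon of the conjugated diene that runs C4, C2, C8, C1. C4 is a bare methylene end, and C8 and C1 each carry one hydrogen. The double bond C8-C1 is drawn trans. From C1 a tether leads off: a methylene, the ether oxygen, a second methylene, and then C5. C5 belongs to the other alkene of the chain, C9-C5, also drawn trans, and the fluorine sits on its outer carbon, C9. The product `COC(=O)[C:2]1=[CH:8][C@@H:1]2COC[C@@H:5]2[C@@H:9](F)[CH2:4]1` is a single molecule as well, now with two rings. Two bonds form: C4-C9 joins the methylene end to the carbon with the fluorine, and C1-C5 joins the two carbons at the ends of the tether. C4-C2 drops to a single bond, C8-C1 drops to a single bond, and C9-C5 drops to a single bond. C2-C8 rises to a double bond. The product holds a six-membered ring of carbon atoms and a five-membered ring containing the ether oxygen, and the two rings share C1-C5. C1, C5 and C9 are drawn as stereocentres in the product. Each reaction energy is the difference between the reactant and the product, each at its lowest located minimum: what the product side has, less what the reactant side has; the class is one in which one molecule becomes another; everything here is at B3LYP-D3(BJ)/def2-SVP in the gas phase, the geometries and harmonic frequencies too. The correction of this step is +4.1 kcal/mol: its reaction energy is -44.3 kcal/mol in electronic energy and -40.2 kcal/mol with zero-point energy. Zero-point energy is what vibrations hold even at absolute zero; the number of molecules stays the same, so no free motion is traded for vibration: the correction comes from vibrations that have grown stiffer or softer. Over 14,077 computed steps of every class in which one molecule becomes another (up to 26 non-hydrogen atoms), the correction has a median of 0.0 kcal/mol, and four in five lie between -0.9 kcal/mol and +1.8 kcal/mol; for any such step of a class not counted here the electronic reaction energy stands as the estimate; margin 1.8 kcal/mol. +4.1 kcal/mol is the median correction of 360 counted steps of this one class; four in five of them lie from +3.6 kcal/mol to +4.6 kcal/mol; this step's own correction lies inside that range. The class's rule gives a further step's reaction energy with zero-point energy as its electronic reaction energy plus 4.1 kcal/mol, give or take 0.5 kcal/mol (how far that range reaches from its median); such a margin covers the correction alone and says nothing of how accurate either reaction energy is. Here the rule by the count of molecules leaves -44.3 kcal/mol as it stands, and the calculation gives -40.2 kcal/mol: a gap of 4.1 kcal/mol, outside that rule's margin of 1.8 kcal/mol. The class's rule on this step: -44.3 kcal/mol plus 4.1 kcal/mol gives -40.2 kcal/mol, which is the computed value to the tenth; here the class's rule comes nearer.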